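The question: for the step `C[C:6](C)=[N+:9]=[N-:2].O=[N+]([O-])c1cccc(C[C:3]#[CH:4])c1>>C[C:6]1(C)[N:9]=[N:2][C:3](Cc2cccc([N+](=O)[O-])c2)=[CH:4]1`, follow the path from the reactant end to the product end, and say where the transition state lies and how high the barrier is.

Two bonds have to be made, C6-C4 and N2-C3, and no bond is cut outright. C6-N9 is double on the left and single on the right. C4-C3 is a triple bond on the left and a double bond on the right.

On the left stands the diazo compound `C[C:6](C)=[N+:9]=[N-:2]`. Its C6 carries two methyl groups and is doubly bonded to N9, the central nitrogen with the formal positive charge, and N2 is the terminal nitrogen with the formal negative charge. Beside it stands the alkyne `[CH:4]#[C:3]Cc1cccc([N+](=O)[O-])c1`. Its C4 is the terminal alkyne carbon with its hydrogen, and C3 is the inner alkyne carbon, joined to the methylene group that carries the nitrophenyl ring. The nitro group and its ring are drawn alike on both sides.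

The product `C[C:6]1(C)[CH:4]=[C:3](Cc2cccc([N+](=O)[O-])c2)[N:2]=[N:9]1` holds a five-membered ring of three carbons and two nitrogens. In it C6 keeps both methyl groups, N9 and N2 are joined by a double bond, and C3 keeps the methylene group. C6 is therefore joined to C4, and N2 to C3.

The step drawn here, read from left to right, is a 1,3-dipolar cycloaddition of a diazo compound to an alkyne.

Unless something else is named, an energy here is an electronic energy at B3LYP-D3(BJ)/def2-SVP in the gas phase and a barrier is counted from the complex of the two partners. Bond orders are Wiberg bond orders in the IAO basis.

Take the two forming bonds, C6-C4 and N2-C3: once 1% of the stretch of the path in which the bonds change lies behind, the electronic energy at B3LYP-D3(BJ)/def2-SVP in the gas phase has come to 8.0 kcal/mol above the complex of the two partners; C6-C4 measures 2.57 Å (bond order 0.07), N2-C3 measures 2.66 Å (0.05).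

Where does the transition state lie? The transition state is reached at 30% of the stretch of the path in which the bonds change.

Which lengths and bond orders do C6-C4 and N2-C3 have at that point? Once 30% of the stretch of the path in which the bonds change lies behind, the electronic energy at B3LYP-D3(BJ)/def2-SVP in the gas phase has come to 14.7 kcal/mol above the complex of the two partners; C6-C4 measures 2.22 Å (bond order 0.30), N2-C3 measures 2.38 Å (0.22).

How far have the two forming bonds come there? The two forming bonds have made 25% of their change in bond order at the transition state, on average: by that measure (under 40% early, over 60% late) it is early; where it lies on the way, in per cent of the stretch, is another measure.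

How high is the barrier? The calculation gives a 14.7 kcal/mol barrier in electronic energy above the complex of the two partners at B3LYP-D3(BJ)/def2-SVP in the gas phase. Beside it stands a 15.9 kcal/mol barrier in electronic energy above the complex of the two partners at ωB97M-V/def2-TZVP//B3LYP-D3(BJ)/def2-SVP in the gas phase.

The path has a single stage.

Turning to the other side of the transition state, the bonds to look at are again C6-C4 and N2-C3: once 98% of the stretch of the path in which the bonds change lies behind, the electronic energy at B3LYP-D3(BJ)/def2-SVP in the gas phase has come to 41.2 kcal/mol below the complex of the two partners; C6-C4 measures 1.55 Å (bond order 0.98), N2-C3 measures 1.57 Å (0.96).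

From the point at 98% of that stretch the energy has 8.3 kcal/mol yet to fall to the minimum at the product end of the path. The step has a reaction energy that comes to -49.5 kcal/mol in electronic energy between the minima at the two ends of the path at B3LYP-D3(BJ)/def2-SVP in the gas phase.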